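Put this step on the board with me: `CC(C)C[C:10](=[O:1])[CH:5]=[C:8]=[O:6].C[C:4]#[C:3]C>>CC(C)C[c:10]1[o:1][c:4](C)[c:3](C)[c:8](=[O:6])[cH:5]1`. The forecaster pictured O1, C10, C5 and C8 as a four-atom unit, and it reasoned that the alkyne would supply the other two atoms of a new ring. As drawn, from left to right, this step is a [4+2] cycloaddition of an alpha-oxoketene with an alkyne to a 4H-pyran-4-one. Partner A is `CC(C)C[C:10](=[O:1])[CH:5]=[C:8]=[O:6]`, which bears O1, C5, O6, C8 and C10, and partner B is `C[C:4]#[C:3]C`, which bears C3 and C4. Read the drawing slowly before you go on. C10 carries the isobutyl group and O1, C5 carries a single hydrogen, and C8 carries O6. Each alkyne carbon carries a methyl group. The product is drawn with a six-membered ring. Going round it you meet O1, C4, C3, C8, C5 and C10, and O6 stays on C8 outside the ring. Two bonds form, C8-C3 and O1-C4. As drawn, C10-C5 rises to a double bond, C4-C3 drops from a triple to a double bond, and O1-C10 and C5-C8 each drop to a single bond.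

What can you say about the two new bonds with no computer at hand? The forecaster reasoned that C8 would be the electrophilic hotspot of partner A. It reasoned that this carbon would pull on the alkyne early, and that C8-C3 should be fairly advanced at the transition state. O1 was thought to be a much weaker partner for C4, so O1-C4 should lag and stay long. And the barrier? The forecaster argued that the unactivated alkyne would have to bend. The forecaster assumed that partner A would be reactive and electron-poor. The forecaster judged that these two points would decide the height above the complex. The forecaster concluded that the transition state would be central, with one bond well developed and the other barely begun.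

Now open the calculation. The saddle point has a single imaginary frequency of 373i cm-1, and the path has a single stage. How long is C8-C3 at that point? The optimised structure has C8-C3 at 1.93 Å at the transition state. The forecast of 2.05 Å for C8-C3 came out 0.12 Å too long, which counts as a hit. And the bond to oxygen? Here you find O1-C4 at 2.35 Å. The forecast of 2.55 Å for O1-C4 came out 0.20 Å too long. For scale, compare O1-C4 at 1.37 Å at the product end of the path and C8-C3 at 1.48 Å.

Lengths are one yardstick. For a second one, note that by bond order is meant the Wiberg bond order in the IAO basis, by charge the IAO charge, at B3LYP-D3(BJ)/def2-SVP. You meet a C8-C3 bond order of 0.43 at the transition state next to an O1-C4 bond order of 0.12. Turn those into progress: C8-C3 has made 41% of its change in bond order, and O1-C4 has made 12% of its change in bond order. What moves in the imaginary mode? Of the stretching of the two forming bonds in the imaginary mode, C8-C3 makes up 86%. The pair also comes with a synchronicity of 0.44 at the transition state, and on average the two forming bonds stand at 27% of their change in bond order at the transition state. What happens inside partner A? Its skeleton shows a C10-C5 bond order of 1.21, an O1-C10 bond order of 1.62 and a C5-C8 bond order of 1.42. Its ketene end has a C8-O6 bond order of 1.85, and the alkyne has a C4-C3 bond order of 2.33. Now the look of the transition state as a whole. The blind forecast that the transition state would be central does not hold: the transition state is early.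

What about charge on the alkyne carbons? You find -0.05 e on C4 at the reactant end of the path and 0.14 e on C4 at the transition state. The neighbouring carbon has -0.08 e on C3 at the reactant end of the path and -0.08 e on C3 at the transition state. Which pair of orbitals lies closest in energy? Partner A offers the LUMO of partner A at -1.6 eV at B3LYP-D3(BJ)/def2-SVP, and partner B offers the HOMO of partner B at -6.8 eV at B3LYP-D3(BJ)/def2-SVP. The gap from the HOMO of partner A to the LUMO of partner B at B3LYP-D3(BJ)/def2-SVP, 8.5 eV, is larger than the gap from the HOMO of partner B to the LUMO of partner A at B3LYP-D3(BJ)/def2-SVP, 5.1 eV.

Then the energy of the step. What follows is electronic energy at ωB97M-V/def2-TZVP on geometries from B3LYP-D3(BJ)/def2-SVP in the gas phase wherever nothing else is named, with each barrier counted from the complex of the two partners. Over the whole step the calculation has a reaction energy of -50.7 kcal/mol in electronic energy between the minima at the two ends of the path at ωB97M-V/def2-TZVP//B3LYP-D3(BJ)/def2-SVP in the gas phase. Does a continuum medium touch the climb? Going from the gas phase to the SMD (solvation model based on density) continuum model of acetonitrile at B3LYP-D3(BJ)/def2-SVP, in electronic energy, moves the barrier, counted from the complex of the two partners, by 0.9 kcal/mol, which counts as about the same. Going from the gas phase to the SMD (solvation model based on density) continuum model of toluene at B3LYP-D3(BJ)/def2-SVP, in electronic energy, moves the barrier, counted from the complex of the two partners, by 0.1 kcal/mol, which counts as about the same. And how high is the climb itself? On the geometries optimised at B3LYP-D3(BJ)/def2-SVP, the saddle point's and those of the minima on both sides, the barrier in electronic energy above the complex of the two partners in the gas phase comes to 20.8 kcal/mol at B3LYP-D3(BJ)/def2-SVP, 20.0 kcal/mol at B3LYP/6-31G(d), 19.5 kcal/mol at B3LYP-D3(BJ)/6-31G(d), 27.3 kcal/mol at M06-2X/def2-TZVP and 26.4 kcal/mol at ωB97M-V/def2-TZVP. The blind forecast of 22.0 kcal/mol for the barrier in electronic energy above the complex of the two partners at ωB97M-V/def2-TZVP//B3LYP-D3(BJ)/def2-SVP in the gas phase came out 4.4 kcal/mol too low.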